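`F/[CH:1]=[CH:6]/[CH:9]=[CH2:2].CC(=O)[C:8](C)=[CH2:4]`

Before trusting any barrier, ask which atoms it belongs to. Six carbons make up the ring in which the bonds change at the saddle point: C1, C6, C9 and C2 of the diene `F/[CH:1]=[CH:6]/[CH:9]=[CH2:2]`, and C8 and C4 of the enone `CC(=O)[C:8](C)=[CH2:4]`. Two bonds form. C2-C8 is a new bond that ties the methylene end of the diene to the carbon bearing the methyl and acetyl groups, and C1-C4 is a new bond that ties the fluorine-bearing carbon to the methylene end of the enone. Within the diene, C2-C9 drops to a single bond and so does C6-C1, while C9-C6 rises to a double bond. In the enone, C8-C4 drops to a single bond. What comes out is the cyclohexene `CC(=O)[C@@]1(C)CC=C[C@H](F)C1`. The diene reacts in its s-cis form and the approach is exo.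

The saddle point and the minima on both sides were optimised at B3LYP-D3(BJ)/def2-SVP in the gas phase. The two other levels are single points on those geometries. What has to be known, then? How high is the barrier at the level of the geometries? How many kilocalories separate it from the value at each other level, and in which direction? A convention must be fixed before any answer: what follows is electronic energy at B3LYP-D3(BJ)/def2-SVP in the gas phase wherever nothing else is named, with each barrier counted from the separated molecules.

The shifts are what a sceptic wants to see before the values themselves. Take the level whose name lacks the dispersion term: going from B3LYP-D3(BJ)/def2-SVP to B3LYP/6-31G(d)//B3LYP-D3(BJ)/def2-SVP, in electronic energy in the gas phase, raises the barrier, counted from the separated molecules, by 9.7 kcal/mol. Next take the level that keeps the name of the geometry level but for its basis set: going from B3LYP-D3(BJ)/def2-SVP to B3LYP-D3(BJ)/def2-TZVP//B3LYP-D3(BJ)/def2-SVP, in electronic energy in the gas phase, raises the barrier, counted from the separated molecules, by 4.2 kcal/mol.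

Now to the heights themselves, in that order of levels. According to the calculation, on the geometries optimised at B3LYP-D3(BJ)/def2-SVP, the saddle point's and those of the minima on both sides, the barrier in electronic energy above the separated molecules in the gas phase comes to 12.3 kcal/mol at B3LYP-D3(BJ)/def2-SVP, 21.9 kcal/mol at B3LYP/6-31G(d) and 16.5 kcal/mol at B3LYP-D3(BJ)/def2-TZVP.

One question is still open: how does the energy of the whole reaction come out at each of the three? The optimisation level yields a reaction energy in electronic energy between the separate, relaxed molecules of the two sides at B3LYP-D3(BJ)/def2-SVP in the gas phase that comes to -42.8 kcal/mol. The first single point returns a reaction energy in electronic energy between the separate, relaxed molecules of the two sides at B3LYP/6-31G(d)//B3LYP-D3(BJ)/def2-SVP in the gas phase that comes to -33.5 kcal/mol. The remaining single point has a reaction energy in electronic energy between the separate, relaxed molecules of the two sides at B3LYP-D3(BJ)/def2-TZVP//B3LYP-D3(BJ)/def2-SVP in the gas phase that comes to -35.3 kcal/mol. Outside that comparison, ωB97M-V/def2-TZVP, which benchmarks usually find more accurate, gives this step a barrier of 19.2 kcal/mol and a reaction energy of -45.0 kcal/mol on the same geometries.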